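Start with what sits on the reacting atoms. The first partner, `FC(F)(F)[C:5]#[N+:7][O-:2]`, is a chain of three reacting atoms: C5, which carries the trifluoromethyl group, then N7 with a formal positive charge, then O2 with a formal negative charge. The second partner, `C/[CH:3]=[CH:4]/C=O`, is an alkene whose C3 carries a methyl group and whose C4 carries the aldehyde group; the two substituents stand trans across the double bond as drawn. The product, `C[C@H:3]1[O:2][N:7]=[C:5](C(F)(F)F)[C@@H:4]1C=O`, is a ring of five atoms as drawn, with the methyl group still on C3, the aldehyde still on C4 and the trifluoromethyl group still on C5.

Comparing the drawings gives the bookkeeping. Two bonds form: C5-C4 is a new bond between the carbon bearing the trifluoromethyl group and the carbon bearing the aldehyde, and O2-C3 is a new bond between the oxygen end and the carbon bearing the methyl group. Inside the alkene, C4-C3 drops to a single bond. In the three-atom chain the triple bond drawn between carbon and nitrogen ends up as a double bond, and both formal charges are gone in the product. The reacting atoms form a ring of five atoms at the transition state, and the calculation has the aldehyde partner in its s-cis shape there.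

That leaves the questions that the drawings do not answer. How high is the climb? Where on the way does the top lie? Do the bond changes come in one sweep or in separate stages? And how long are the two new bonds near the start and near the end of the stretch in which the bonds change?

Two conventions are needed for what comes next. For the energies, unless something else is named, an energy here is an electronic energy at B3LYP-D3(BJ)/def2-SVP in the gas phase, and a barrier is counted from the complex of the two partners. For the bonds, bond orders are Wiberg bond orders in the IAO basis and charges are IAO charges.

Look at the two gaps that have to close, carbon to carbon and oxygen to carbon, near the reactant end. In the calculation, 3% into the stretch of the path in which the bonds change, the electronic energy at B3LYP-D3(BJ)/def2-SVP in the gas phase stands at 8.9 kcal/mol above the complex of the two partners; C5-C4 is 2.57 Å long (bond order 0.06), O2-C3 is 2.59 Å long (0.06).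

The next thing to find is the top of the hill. On its position, the transition state comes at 32% of the stretch of the path in which the bonds change, and judged by how far the bond changes have come, the transition state is early. The computed path has a barrier in electronic energy above the complex of the two partners at B3LYP-D3(BJ)/def2-SVP in the gas phase that comes to 13.8 kcal/mol. A single-point energy on the same geometries gives a barrier in electronic energy above the complex of the two partners at ωB97M-V/def2-TZVP//B3LYP-D3(BJ)/def2-SVP in the gas phase that comes to 16.0 kcal/mol.

On the question of stages, along the path the bonds change in one stage. Each of the two new bonds has its own midpoint: C5-C4 reaches half of its change at 48% of the stretch of the path in which the bonds change, and O2-C3 reaches half of its change at 54% of that stretch.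

What remains is the product end, where the same two distances and the energy are worth a look again. The computed path shows that 96% into the stretch of the path in which the bonds change, the electronic energy at B3LYP-D3(BJ)/def2-SVP in the gas phase stands at 28.1 kcal/mol below the complex of the two partners; C5-C4 is 1.59 Å long (bond order 0.93), O2-C3 is 1.63 Å long (0.81).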